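`C[C:4]1=[CH:8][C@H:5]2[O:2][C:7](=O)[C@:1]1(C(F)(F)F)[CH:6]=[CH:10]2>>O=[C:7]=[O:2].C[c:4]1[c:1](C(F)(F)F)[cH:6][cH:10][cH:5][cH:8]1`

`CS[C:4]1=[CH:8][C@@H:5]2[O:2][C:7](=O)[C@@:1]1(C(F)(F)F)[CH:6]=[CH:10]2>>O=[C:7]=[O:2].CS[c:4]1[c:1](C(F)(F)F)[cH:6][cH:10][cH:5][cH:8]1`

Each of the two reactions drawn here, read from left to right, is a retro-Diels-Alder loss of carbon dioxide from the bicyclic adduct of a 2-pyrone and an alkyne.

Same in both: the bicyclic skeleton, the two bonds that break and the carbon dioxide that leaves. Each reactant has two bridgehead carbons, C1 and C5, joined by three bridges of two atoms each. C1 and C5 are linked through C4 and C8, through C6 and C10, and through C7 and O2. C4-C8 and C6-C10 are drawn as double bonds. C7 carries a carbonyl oxygen, so the third bridge is a lactone. C1 carries the trifluoromethyl group and C5 a hydrogen. C1-C7 breaks and C5-O2 breaks; no new connection forms between separate atoms. O2-C7 rises to a double bond, and C7 and O2 leave with the carbonyl oxygen as carbon dioxide. The carbons C1, C4, C8, C5, C10 and C6 stay behind as a benzene ring.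

The one change sits on C4: the methyl member has a methyl group there, and the methylthio member has a methylthio group, attached through sulfur. C4 is in neither broken bond, but it is bonded directly to C1, so the changed group sits next to a reacting atom. Besides carbon dioxide, the methyl member gives `Cc1ccccc1C(F)(F)F` and the methylthio member gives `CSc1ccccc1C(F)(F)F`, each with the changed group and the trifluoromethyl group on neighbouring ring carbons.

One set of geometries, from the gas phase, serves both media; a gap is called only where it is larger than 1.0 kcal/mol; both members' barriers are counted from the reactant at its lowest located minimum; the kind of energy and the level stay the same throughout: electronic energy, at B3LYP-D3(BJ)/def2-SVP. The methyl member comes to a barrier of 14.2 kcal/mol in the gas phase, the methylthio member to one of 13.5 kcal/mol, a gap of 0.7 kcal/mol: too close to call. The barriers in a conductor-like polarizable continuum model of toluene are 13.6 kcal/mol for the methyl member and 12.5 kcal/mol for the methylthio member: the methylthio member has the lower barrier, by 1.1 kcal/mol. With the change of medium the methyl member's barrier moves by -0.6 kcal/mol and the methylthio member's by -1.0 kcal/mol; the gap between the two, counted as the methylthio member's barrier less the methyl member's, changes from -0.7 kcal/mol to -1.1 kcal/mol, by 0.4 kcal/mol. Over 329 counted pairs, made of 247 reactions of this class, the same change of medium moves a barrier by 0.5 kcal/mol in the median and a pair's gap by 0.2 kcal/mol, sizes without sign; eight of ten gaps move by 0.4 kcal/mol or less; taken over the 129 pairs whose gap is called in the gas phase: the same order in the conductor-like model of toluene in 115, the other order in none, too close to call in 14; this pair is one of those counted. With a further pair of the class in view, the gap in the conductor-like model of toluene is usually found within 0.4 kcal/mol of the gap in the gas phase; against a gap's 0.2 kcal/mol, a barrier's own median move is 0.5 kcal/mol: twice as much or more; the 0.4 kcal/mol comes from the spread of the gaps' moves and says nothing of the error of the continuum model. Here the gap moves by 0.4 kcal/mol, which is within the allowance of 0.4 kcal/mol; in the gas phase the two are too close to call; in the conductor-like model of toluene the methylthio member has the lower barrier.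

How often such an estimate holds was counted on some computed cases of the class; for further cases it may hold less often.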